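Notes to self on the loss of sulfur dioxide from the dimethyl ring sulfone, forecast against calculation.

On seeing the structures, the forecaster thought of a cheletropic extrusion. The starting material is `C[C@H:7]1[C@H:5](C)[S:4]1(=O)=O`, a three-membered ring made of S4, C5 and C7, with a methyl group on each carbon and two oxygens on sulfur. The products are `C/[CH:7]=[CH:5]/C` and `O=[S:4]=O`. Reading the drawings: C7-S4 breaks, C5-S4 breaks, and C7-C5 rises to a double bond. The labelled version, to keep the atoms apart, is `C[C@H:7]1[C@H:5](C)[S:4]1(=O)=O>>C/[CH:7]=[CH:5]/C.O=[S:4]=O`.

The reasoning toward the guesses went like this. The forecaster reasoned that the ring is tied together by weak and polarized bonds between carbon and sulfur, and that the product side should lie much below the reactant. From these two points it expected a saddle point neither very near the reactant nor very near the products. The forecaster argued that both bonds to sulfur would have to stretch a good deal while the link between the ring carbons still had few double-bond features. It also pictured the sulfur dioxide fragment tilting as it departs, so the two breaking bonds should come out unequal. The forecaster assumed that the trans methyl groups would keep that inequality small. In its final commitment C5-S4 should be the longer of the two and C7-S4 the other one. On the energy, the forecaster reasoned that rings of this kind should give up sulfur dioxide on mild heating, yet that cutting two bonds in a single step would cost something. The forecaster judged the evenly spread stretching to mean a central transition state.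

Now the calculation, item by item, geometry to begin with. The starting ring has C7-S4 at 1.78 Å at the reactant end of the path and C5-S4 at 1.79 Å. At the saddle point the optimised structure has C7-S4 at 2.09 Å at the transition state. For this bond, the forecast of 2.15 Å for C7-S4 came out 0.06 Å too long, which counts as a hit. Its partner on the other carbon shows up as C5-S4 at 1.90 Å. The forecast of 2.35 Å for C5-S4 came out 0.45 Å too long. Side by side, C5-S4 at the transition state, 1.90 Å, is shorter than C7-S4, 2.09 Å. The guess that C5-S4 would be the longer does not hold as labelled, though C5 and C7 are equivalent in the starting ring. The saddle point carries a single imaginary frequency of 702i cm-1, and of the stretching of the two breaking bonds in the imaginary mode, C7-S4 makes up 87%.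

Next question for my notes: how far have the bonds come at that point? A convention is needed here: charges are IAO charges and bond orders are Wiberg bond orders in the IAO basis, at B3LYP-D3(BJ)/def2-SVP. The computed structure gives a bond order of 0.55 for C7-S4 at the transition state and a bond order of 0.63 for C5-S4. The carbon pair has a bond order of 1.09 for C7-C5. Counted as progress, C7-S4 has covered 28% of the way to its product bond order, and C5-S4 has covered 16% of the way to its product bond order. On average the two breaking bonds stand at 22% of their change in bond order. The same analysis yields a synchronicity of 0.74 at the transition state, and the path runs in one stage. Where the saddle point sits on the path: the blind forecast that the transition state would be central does not hold: the saddle point is early.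

Charges, reactant beside saddle point for each atom. Sulfur goes from a charge of 1.87 e on S4 at the reactant end of the path to a charge of 1.54 e on S4 at the transition state. For C7 I note a charge of -0.30 e on C7 at the reactant end of the path and a charge of -0.24 e on C7 at the transition state. For C5 the pair is a charge of -0.30 e on C5 at the reactant end of the path and a charge of -0.12 e on C5 at the transition state.

Energies come at the end, and they need their convention: the level is ωB97M-V/def2-TZVP//B3LYP-D3(BJ)/def2-SVP in the gas phase and the energies are given in electronic energy, unless something else is named; a barrier is counted from the reactant at its lowest located minimum. The two sides of the equation are separated by a -15.7 kcal/mol reaction energy in electronic energy between the separate, relaxed molecules of the two sides at ωB97M-V/def2-TZVP//B3LYP-D3(BJ)/def2-SVP in the gas phase. The climb to the saddle point comes out as a barrier in electronic energy above the reactant at its lowest located minimum at ωB97M-V/def2-TZVP//B3LYP-D3(BJ)/def2-SVP in the gas phase that comes to 29.2 kcal/mol. On that number, the blind forecast of 35.0 kcal/mol for the barrier in electronic energy above the reactant at its lowest located minimum at ωB97M-V/def2-TZVP//B3LYP-D3(BJ)/def2-SVP in the gas phase came out 5.8 kcal/mol too high.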